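Given `CC(C)C[C:5]#[CH:7].C[S:8][OH:1]>>CC(C)C/[CH:5]=[CH:7]/[S@@:8](C)=[O:1]`, which bonds change, and what does the barrier of this step say for a next step of its class?

Bonds C5-H1 and C7-S8 have to be made, and bond O1-H1 has to be broken. As drawn, from left to right, this step is a syn addition of a sulfenic acid to an alkyne over five centres, giving the vinyl sulfoxide. The alkyne `[CH:7]#[C:5]CC(C)C` is terminal: C7 carries its own hydrogen, and C5 carries an isobutyl group. In the acid `C[S:8][OH:1]`, S8 bears a methyl group and O1, and O1 bears H1. In the product, C5 bears the former H1 and the isobutyl group, C7 bears S8 and its own hydrogen, C5-C7, triple in the alkyne, is drawn double, and O1 is drawn doubly bonded to S8. The isobutyl group and S8 stand trans across C5-C7, with H1 and S8 cis.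

Barriers from the separated molecules, in electronic energy, in the gas phase, on geometries optimised at B3LYP-D3(BJ)/def2-SVP. -0.6 kcal/mol: by so much this step's barrier moves from M06-2X/def2-TZVP, 16.8 kcal/mol, to ωB97M-V/def2-TZVP, 16.2 kcal/mol. Computed alike, 338 steps of its class show a median move of -0.6 kcal/mol; eight of ten are found in the span from -1.1 kcal/mol to -0.3 kcal/mol: this step lies inside that span. What carries over to a next step computed alike is the barrier at M06-2X/def2-TZVP plus the class's median, with an allowance of 0.5 kcal/mol, as an estimate of the barrier at ωB97M-V/def2-TZVP: of the steps counted, eight of ten or more bear that out. The bare distance between this step's two barriers is 0.6 kcal/mol; after the median is added the sum, 16.2 kcal/mol, stands 0.0 kcal/mol away, within the allowance. This step is itself among the 338 steps counted.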